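Which groups stand at the reacting atoms of `N#CC[N:5]=[N+:4]=[N-:8].CS[C:3]#[C:6]C>>CS[c:3]1[n:5](CC#N)[n:4][n:8][c:6]1C`? On the azide, N5 carries a cyanomethyl group, a methylene joined to a cyano group, and N8, at the other end of the nitrogen chain, carries no group. On the alkyne, C3 carries a methylthio group through its sulfur, and C6 carries a methyl group.

As drawn, from left to right, this step is a 1,3-dipolar cycloaddition of an azide to an alkyne.

What are the molecules on each side? The left side holds cyanomethyl azide, with its chain N5, N4, N8, a formal plus charge on N4 and a formal minus charge on N8, and an alkyne with C3 and C6 joined by a triple bond. The right side holds one molecule, a triazole: a five-membered ring of three nitrogens and two carbons, with no formal charges.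

Which bonds are new, and which are gone? Two bonds are new: N5-C3 forms and N8-C6 forms, and the ring closes through N5, N4, N8, C6 and C3. None is gone.

What becomes of the multiple bonds? C3-C6, triple in the alkyne, is drawn as a ring bond of the triazole, and N5-N4 and N4-N8, double in the azide, are drawn as ring bonds too.

Which groups are neighbours in the ring? The cyanomethyl group on N5 stands next to the methylthio group on C3, and the methyl-bearing C6 is bonded to N8.

The two levels differ in how the energy is computed, not in the structures: the geometries are those of B3LYP-D3(BJ)/def2-SVP; each reaction energy is taken between the separate, relaxed molecules of the two sides; electronic energies in the gas phase are used throughout.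

This step's reaction energy reads -75.2 kcal/mol at B3LYP-D3(BJ)/def2-SVP and -66.5 kcal/mol at B3LYP-D3(BJ)/def2-TZVP: a shift of +8.7 kcal/mol.

In this class, with 427 steps counted, the median shift is +8.2 kcal/mol, with eight of ten between +7.1 kcal/mol and +9.3 kcal/mol; this step is among those counted and lies inside that span.

With a further step of this class in hand, its reaction energy at B3LYP-D3(BJ)/def2-SVP plus 8.2 kcal/mol stands for the one at B3LYP-D3(BJ)/def2-TZVP, allowing 1.1 kcal/mol, that span's farthest reach from its median; what the margin covers is the shift's spread among the counted steps, not the error of either level.

On this step: -75.2 kcal/mol plus 8.2 kcal/mol gives -67.0 kcal/mol; the calculation at B3LYP-D3(BJ)/def2-TZVP has -66.5 kcal/mol, a gap of 0.5 kcal/mol, inside the margin.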